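`[BH3-:6][NH3+:3].C[C:1](C)=[N:5]c1c(F)c(F)c(F)c(F)c1F>>[BH2:6][NH2:3].C[CH:1](C)[NH:5]c1c(F)c(F)c(F)c(F)c1F`

`[BH3-:6][NH3+:3].C[C:1](C)=[N:5]c1cccc(F)c1>>[BH2:6][NH2:3].C[CH:1](C)[NH:5]c1cccc(F)c1`

Taken from left to right as drawn, each of the two reactions is a transfer of two hydrogens from an amine borane to an imine.

The single change between the two structures is the aromatic ring on N5: a pentafluorophenyl group in the pentafluorophenyl member, a 3-fluorophenyl group in the 3-fluorophenyl member. The left-hand side of each reaction holds two molecules. One is the amine borane, with H6 on B6, H3 on N3, a formal negative charge on B6 and a formal positive charge on N3. The other is the imine, with a double bond between C1 and N5. The right-hand side also holds two molecules. One is the uncharged partner containing B6 and N3, each atom bearing two hydrogens. The other is an amine in which C1 carries the former H6 and N5 carries the former H3. H3-N5 and H6-C1 form, H3-N3 and B6-H6 break, and C1-N5 drops to a single bond. On both sides the varied group is bonded through a ring carbon directly to N5, an atom whose bonds change, and it stands two bonds from C1. In the pentafluorophenyl member, fluorine occupies all five remaining ring positions, including the two ring carbons next to the one bonded to N5. In the 3-fluorophenyl member, one other ring carbon separates the carbon bearing fluorine from the one bonded to N5.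

The same structures, those optimised in the gas phase, are used in both media; two reaction energies within 1.0 kcal/mol of each other are too close to call; otherwise the more negative one is named as the lower; neither the kind of energy nor the level changes: each number is an electronic reaction energy at B3LYP-D3(BJ)/def2-SVP; one definition serves both members: right-hand side less left-hand side, taken between the separate, relaxed molecules of the two sides.

The pentafluorophenyl member has a reaction energy of -28.9 kcal/mol in the gas phase, the 3-fluorophenyl member one of -29.6 kcal/mol; neither is named as the lower, since 0.7 kcal/mol is too close to call.

In a conductor-like polarizable continuum model of acetonitrile the pentafluorophenyl member shows a reaction energy of -17.0 kcal/mol, the 3-fluorophenyl member one of -18.8 kcal/mol; the two differ by 1.8 kcal/mol, with the 3-fluorophenyl member the lower.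

Subtracting the pentafluorophenyl member's reaction energy from the 3-fluorophenyl member's gives the energy of a formal exchange: the 3-fluorophenyl member's reaction forwards, the pentafluorophenyl member's backwards.

The pentafluorophenyl member's reaction energy shifts by +11.9 kcal/mol between the gas phase and the conductor-like model of acetonitrile; the 3-fluorophenyl member's shifts by +10.8 kcal/mol: the difference goes from -0.7 kcal/mol to -1.8 kcal/mol, a change of 1.1 kcal/mol.

For 151 counted pairs from 125 reactions of the class, the median shift of a reaction energy is 10.8 kcal/mol in size, the median change of a difference 0.5 kcal/mol; eight in ten differences change by 1.1 kcal/mol or less; 95 pairs can be ranked in the gas phase, and in the conductor-like model of acetonitrile the ranking is unchanged in 91, reversed in none and lost, as too close, in 4; this pair is one of the pairs counted for the class.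

For one more pair from the class, no correction is applied: the difference in the gas phase is taken over in the conductor-like model of acetonitrile, and eight times out of ten that misses by 1.1 kcal/mol or less; of the 95 ranked pairs the ranking survives in 91; single reaction energies are shifted at least twice as much, 10.8 kcal/mol against 0.5 kcal/mol in the median; the accuracy of the continuum model is not what these counts test.

In this pair the difference changes by 1.1 kcal/mol, within the rule's 1.1 kcal/mol; the call is too close in the gas phase; in the conductor-like model of acetonitrile the lower reaction energy belongs to the 3-fluorophenyl member.

How often such an estimate holds was counted on some computed cases of the class; for further cases it may hold less often.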